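Student: For `c1cc(Sc2[c:3](cc3n(c2Br)c(C(C)C)nn3)[Cl:2])c(F)cc1F.c1ccc[c:1](c1)[O-:8]>>c1(n2c(C(C)C)nnc2c[c:3]([O:8][c:1]2ccccc2)c1Sc1c(cc(cc1)F)F)Br.[Cl-:2]`, what is the barrier, and how long are C3-O8 and C3-Cl2 in the transition structure?

Tutor: The forecaster thought at once of the fused ring as an electron-poor sink for charge. It reasoned that attack at C3 would push negative charge onto the neighbouring ring carbons and the bridgehead nitrogen, but this is partly mistaken: resonance puts the charge mainly on the neighbouring CH and another triazole nitrogen, not the bridgehead one. The forecaster argued that the triazole part should take up charge as well. It reasoned that the bromine and the sulfur group should withdraw electrons too. Against all this, the arylthio group beside C3 should hinder the approach of O8. The forecaster judged phenoxide to be a soft and weak oxygen nucleophile. It argued that charge would have to leave O8 and enter a ring with no nitro group. The forecaster inferred one figure for the barrier from these points.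

The forecaster reasoned that chloride should leave easily and that any adduct should be shallow. The forecaster pictured a single transition state with the new bond well developed and the old bond moderately stretched. It reasoned that a poor donor like phenoxide should bring O8 close to C3 there. The forecaster inferred a length for each of the two bonds from this picture.

Keep those expectations in mind, and read the drawing once more with me. The ring carbon next to C3 carries the sulfur of the difluorophenyl group, and the next ring carbon carries bromine. In the phenoxide, O8 bears the negative charge and sits on C1. C3-O8 forms and C3-Cl2 breaks in the same step, and chloride leaves as an anion.

Now we can take your questions one at a time. The step is an attack by an anionic nucleophile on a halogen-bearing aromatic carbon. Both energies and geometries are those of a neural network potential named OrbMol v2. The scale is gas-phase electronic energy, from the two partners' complex, if nothing else is said.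

How high, then? The computation shows a barrier that comes to 15.0 kcal/mol. The blind guess of 18.0 kcal/mol for the barrier lies 3.0 kcal/mol over the calculated value. The whole step carries a -20.3 kcal/mol reaction energy between the two end minima, where the products lie together as one complex. The path started from a single starting conformer.

Let us turn to the saddle point itself. GFN2-xTB gave charges and Wiberg bond orders. The two bonds drawn as changing appear there as C3-O8 with a bond order of 0.43 at the saddle and C3-Cl2 with a bond order of 0.94. The other bond at O8 appears as C1-O8 with a bond order of 1.19.

Now the distances you asked about. The new bond appears as C3-O8 measuring 1.83 Å at the transition state. The guess of 1.85 Å for C3-O8 is 0.02 Å longer than the calculated value. The product has C3-O8 of length 1.35 Å at the path's product end.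

That leaves the bond to chlorine. The reactant shows C3-Cl2 at 1.73 Å at the reactant end, and the saddle point shows C3-Cl2 measuring 1.77 Å at the transition state. The forecast of 2.05 Å for C3-Cl2 is 0.28 Å longer than the calculated value. The potential approximates ωB97M-V with def2-TZVPD. To agree with DFT on similar steps, the energy of the saddle point was lowered by three tenths of a kcal/mol.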